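`CO[C:7]1=[CH:2][C@H:3](c2ccncc2)[C:5]1=O`

A methoxy group sits on C7 and a pyridyl group sits on C3, joined through the ring carbon opposite the pyridine nitrogen. C2 and C3 each carry one hydrogen, and C5 carries the carbonyl oxygen. The reactant, `COC1=C[C@H](c2ccncc2)C1=O`, is a four-membered carbocycle with a ketone in the ring. Read round the ring in the labelled drawing `CO[C:7]1=[CH:2][C@H:3](c2ccncc2)[C:5]1=O`, the atoms run C7, C2, C3, C5, and C5 is bonded back to C7. C7 and C2 are the two alkene carbons of the ring. C5 is the ketone carbon, with C3 and C7 as its ring neighbours. C3 is the one saturated ring carbon and the one stereogenic centre of the molecule as drawn. The methoxy group therefore stands on an alkene carbon that is also bonded to the ketone carbon, and the pyridyl group stands on the carbon at the other side of that ketone.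

The reaction is written `CO[C:7]1=[CH:2][C@H:3](c2ccncc2)[C:5]1=O>>CO[C:7](/[CH:2]=[CH:3]/c1ccncc1)=[C:5]=O`. The C5-C3 bond breaks, C5-C7 rises to a double bond, C2-C3 rises to a double bond, and C7-C2 drops to a single bond. All four are bonds of the ring, and the product, `CO[C:7](=[C:5]=O)/[CH:2]=[CH:3]/c1ccncc1`, is an open chain. C5 stands at the end of that chain, doubly bonded to C7 and to its oxygen, and it carries no other group. The methoxy group stays on C7, which also holds C2. The pyridyl group stays on C3, now an alkene carbon with one hydrogen, and the stereogenic centre there is gone. The pyridyl group and C7 are drawn on opposite sides of the new alkene unit.

For this reaction's class there is a card, counted over 59 reactions that we computed ourselves; as drawn, each is an electrocyclic ring opening of a cyclobutenone to a vinylketene, and each has a path that joins its two ends; all of them are computed here along the path that forms the new stereogenic double bond in the (E) form, and have an aryl or hetaryl group as their varied group. Energies are electronic energies at ωB97M-V/def2-TZVP//B3LYP-D3(BJ)/def2-SVP in the gas phase; a barrier counts from the minimum at the reactant end of the path. The card's median barrier is 29.2 kcal/mol, and eight of ten of its barriers lie between 24.1 kcal/mol and 37.2 kcal/mol. Tried on its own members, each left out in turn, the median of the others misses the calculated barrier by 4.5 kcal/mol on the mean; 20% of these estimates lie within two kcal/mol. For this reaction the estimate, the median of the other members, is 29.2 kcal/mol. The calculation gives a barrier of 29.2 kcal/mol. Against the card's middle eight tenths this barrier lies inside the span. The estimate came out exactly right, to the tenth; the card's mean error is 4.5 kcal/mol. At the saddle point, C5-C3: between 2.11 Å and 2.17 Å in eight of ten of the card's reactions, 2.13 Å by the card's estimate, 2.22 Å in the calculation. The saddle point is late, judged by how far the bond changes have come.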